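Start with the groups at the reacting atoms, as you see them drawn: `C[C:1](=O)[O:9]/[C:2](C)=[N:7]/c1ccoc1>>C[C:1](=O)[N:7](c1ccoc1)[C:2](C)=[O:9]`.

As drawn, from left to right, this step is a Mumm rearrangement.

What sits at those atoms on the left? An acetyl group, with C1 as its carbonyl carbon, is tied through O9 to C2, and C2 bears a methyl group and a double bond to N7. And what does N7 carry? It carries a furan ring, attached through a ring carbon that is no neighbour of the ring oxygen. You are looking at one molecule in which O9 links the two carbons C1 and C2, with N7 in the double bond at the end of that chain.

Now read the right side, which is again one molecule. Here N7 has three single bonds: one to the furan ring, one to C1 and one to C2. Both C1 and C2 are carbonyl carbons of acetyl groups, so you find two acetyl groups on one nitrogen. O9 is now the carbonyl oxygen at C2.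

Which bonds are new, and which are gone? N7-C1 forms, joining the nitrogen to the carbonyl carbon of the acetyl group. O9-C1 breaks, and that leaves O9 attached to C2 alone. What happens at C2 itself? C2-O9 rises to a double bond, and C2-N7 drops to a single bond.

In this class one molecule becomes another; each reaction energy is the difference between the reactant and the product, each at its lowest located minimum: what the product side has, less what the reactant side has; the geometries, the harmonic frequencies and the energies all come from one level, B3LYP-D3(BJ)/def2-SVP in the gas phase.

The electronic reaction energy of this step, -14.9 kcal/mol, becomes -14.3 kcal/mol with zero-point energy: the correction amounts to +0.6 kcal/mol.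

Zero-point energy is what vibrations hold even at absolute zero; as many molecules leave as entered, and what changes is how stiff the vibrations are.

Taking every class together, over 14,077 computed steps in which one molecule becomes another, none larger than 26 non-hydrogen atoms, the correction has a median of 0.0 kcal/mol, and four in five lie between -0.9 kcal/mol and +1.8 kcal/mol; so a step of no known class is estimated by its electronic reaction energy unchanged, with 1.8 kcal/mol as the margin.

In this class by itself 147 steps are counted: a median correction of +0.9 kcal/mol, with four in five from +0.4 kcal/mol to +1.1 kcal/mol; the step told here stands inside that range.

For a further step of the class: add 0.9 kcal/mol to its electronic reaction energy to obtain the one with zero-point energy; margin 0.5 kcal/mol, as far as that range reaches from the median; the margins told here describe the correction's spread, not the reaction energy's accuracy.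

Here the rule by the count of molecules leaves -14.9 kcal/mol as it stands, and the calculation gives -14.3 kcal/mol: a gap of 0.6 kcal/mol, inside that rule's margin of 1.8 kcal/mol.

The class's rule yields -14.9 kcal/mol plus 0.9 kcal/mol, that is -14.0 kcal/mol, and leaves 0.3 kcal/mol to the computed -14.3 kcal/mol: inside the class's margin of 0.5 kcal/mol; the nearer estimate is the class's.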